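How do I read the step `COC(=O)[C:2](=[CH2:4])/[CH:6]=[CH:8]/COC/[CH:7]=[CH:1]/F>>COC(=O)[C:2]1=[CH:6][C@@H:8]2COC[C@@H:7]2[C@@H:1](F)[CH2:4]1`, and what barrier do I allow for it?

As drawn, from left to right, this step is an intramolecular Diels-Alder reaction. Two bonds have to be made: C4-C1 forms and C8-C7 forms. No bond is broken outright: every pair of atoms bonded in the reactant stays bonded in the product. The other changes are changes of order. C4-C2 drops to a single bond, C6-C8 drops to a single bond, and C1-C7 drops to a single bond, while C2-C6 rises to a double bond.

Now look at the reactant. It is one open chain with two reacting parts. At one end stands the diene, four carbons in a row: C4, C2, C6 and C8, with double bonds between C4 and C2 and between C6 and C8. C4 is a methylene end carrying two hydrogens. C2 carries the methyl ester group and no hydrogen. C6 carries one hydrogen, and C8 carries one hydrogen and one end of the tether. At the other end of the chain stands the second reacting part, the double bond between C7 and C1. C7 carries one hydrogen and the other end of the tether, and C1 carries one hydrogen and the fluorine. The tether that links C8 to C7 is three atoms long: a methylene group, the oxygen, a methylene group. Both double bonds, C6-C8 and C1-C7, are drawn trans.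

The product holds a new six-membered ring of carbons, C1, C4, C2, C6, C8 and C7, with its double bond at C2-C6. The new bond C8-C7 also closes a five-membered ring through the tether, and the two rings share that bond. C2 keeps the ester group, C1 keeps the fluorine, and C8, C7 and C1 are now stereocentres.

Counted from the reactant at its lowest located minimum: electronic energies, gas phase, geometries from B3LYP-D3(BJ)/def2-SVP throughout. This step's barrier is 24.3 kcal/mol at M06-2X/def2-TZVP and 24.8 kcal/mol at ωB97M-V/def2-TZVP: it moves by +0.5 kcal/mol. Among the 329 steps of its class computed alike the median move is +0.2 kcal/mol; between -0.2 kcal/mol and +0.7 kcal/mol lie eight of ten: this step lies inside that span. A small median move, +0.2 kcal/mol: on a next step of this class computed alike allow for 0.5 kcal/mol around the barrier at M06-2X/def2-TZVP with the median added: so near the sum came to the barrier at ωB97M-V/def2-TZVP in eight of ten or more of these steps. This step's own sum, 24.5 kcal/mol, misses its barrier at ωB97M-V/def2-TZVP by 0.3 kcal/mol: within the allowance.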